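The alkyne `[CH:7]#[C:6]Cc1ccc(F)cc1` is terminal: C7 carries one hydrogen, and C6 carries a methylene group that joins it to a para-fluorophenyl ring. The sulfenic acid `C[S:1][OH:5]` carries a methyl group on S1, and S1 is also joined to O5, which bears H5. The reaction as drawn is `Fc1ccc(C[C:6]#[CH:7])cc1.C[S:1][OH:5]>>C[S@:1](/[CH:7]=[CH:6]/Cc1ccc(F)cc1)=[O:5]`. The step drawn here, read from left to right, is a syn addition of a sulfenic acid to an alkyne over five centres, giving the vinyl sulfoxide. Two bonds form and one breaks. The O5-H5 bond breaks, and H5 passes to C6 in the new C6-H5 bond. The new C7-S1 bond joins sulfur to the terminal carbon of the alkyne. C6-C7 drops from a triple to a double bond. In the product `C[S@@:1](=[O:5])/[CH:7]=[CH:6]/Cc1ccc(F)cc1`, S1 bears the methyl group, C7 and a double bond to O5, and it is drawn as a stereocentre with a defined configuration. C7 bears S1 and its hydrogen, C6 bears the former H5 and the methylene group, and S1 and the methylene group stand trans across the double bond. On geometries from B3LYP-D3(BJ)/def2-SVP throughout: electronic energies in the gas phase, with barriers from the separated molecules. Between B3LYP/def2-SVP and B3LYP-D3(BJ)/def2-SVP this step's barrier moves by -6.2 kcal/mol: from 15.0 kcal/mol to 8.8 kcal/mol. The median move among 338 steps of its class computed alike is -6.4 kcal/mol; eight of ten of those steps lie between -9.1 kcal/mol and -5.1 kcal/mol: this step lies inside that span. On a next step computed alike the B3LYP/def2-SVP barrier and the class's median together estimate the barrier that B3LYP-D3(BJ)/def2-SVP would give, allowance 2.7 kcal/mol: eight of ten or more of the steps counted came within the allowance. The bare distance between this step's two barriers is 6.2 kcal/mol; the sum with the median is 8.6 kcal/mol, 0.2 kcal/mol the distance left: within the allowance. This step belongs to the 338 steps counted.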